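What barrier does the step `C/[N:8]=[N+:4](\C)[N-:2]C(=O)C(F)F.CC(=O)[C:1]#[CH:3]>>CC(=O)[C:1]1=[CH:3][N:8](C)[N:4](C)[N:2]1C(=O)C(F)F` have, and what does its transition state look like?

Seeing the structures, the forecaster thought that the two ends of the three-nitrogen chain would not behave alike. As drawn, from left to right, this step is a 1,3-dipolar cycloaddition of an azimine to an alkyne. Partner A is `C/[N:8]=[N+:4](\C)[N-:2]C(=O)C(F)F`, which bears N2, N4 and N8, and partner B is `[CH:3]#[C:1]C(C)=O`, which bears C1 and C3.

The drawn structures give the following starting point. N2 carries the difluoroacetyl group and the formal negative charge, N4 carries a methyl group and the formal positive charge, and N8 carries a methyl group. On the other molecule C1 carries the acetyl group and C3 carries a hydrogen. Two bonds form, N8-C3 and N2-C1, and they close a five-membered ring of N2, N4, N8, C3 and C1. N8-N4 drops to a single bond, and C3-C1 is drawn triple on the left and double on the right.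

The forecaster reasoned that the difluoroacetyl group would pull electron density out of N2 into its carbonyl and leave N2 the poorer nucleophile. It reasoned that N8 with only its methyl group would carry more of the donating character of the dipole. The acetyl group should polarise the triple bond and direct nucleophilic attack to C3. The forecaster concluded that N8-C3 would be noticeably shorter at the transition state and that N2-C1 would still be quite long.

For the barrier, the forecaster argued that a strongly bent dipole would need little distortion to reach the cycloaddition geometry. The activated triple bond should ease the climb further, and the forecaster thought the group on N2 would add a little to the barrier. The forecaster expected a strongly exothermic step, since a triple bond and a charge-separated dipole would give way to two sigma bonds and a neutral ring. It concluded that the saddle point should be early.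

Now to the calculation. Along the path the bonds change in one stage. The optimised saddle point has an N8-C3 distance of 1.95 Å at the transition state. The forecast of 2.15 Å for N8-C3 is 0.20 Å longer than the calculated value. The second new contact of the ring comes with an N2-C1 distance of 2.37 Å. The forecast of 2.45 Å for N2-C1 is 0.08 Å longer than the calculated value and counts as a hit. At the far end of the path the same two bonds stand at an N8-C3 distance of 1.39 Å at the product end of the path and an N2-C1 distance of 1.45 Å.

The energies come next. Unless something else is named, an energy here is an electronic energy at B3LYP-D3(BJ)/def2-TZVP on geometries from B3LYP-D3(BJ)/def2-SVP in the gas phase, and a barrier is counted from the separated molecules. The step as a whole has a reaction energy of -58.8 kcal/mol in electronic energy between the separate, relaxed molecules of the two sides at B3LYP-D3(BJ)/def2-TZVP//B3LYP-D3(BJ)/def2-SVP in the gas phase. For the height of the saddle point, on the geometries optimised at B3LYP-D3(BJ)/def2-SVP, the saddle point's and those of the minima on both sides, the barrier in electronic energy above the separated molecules in the gas phase comes to 6.9 kcal/mol at M06-2X/6-311+G(d,p), 3.5 kcal/mol at M06-2X/6-31G(d), 8.0 kcal/mol at ωB97M-V/def2-TZVP and 7.0 kcal/mol at B3LYP-D3(BJ)/def2-TZVP. The blind forecast of 14.0 kcal/mol for the barrier in electronic energy above the separated molecules at B3LYP-D3(BJ)/def2-TZVP//B3LYP-D3(BJ)/def2-SVP in the gas phase lies 7.0 kcal/mol over the calculated value.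

Reaching that point asks something of both molecules: the electronic distortion energy of partner A at B3LYP-D3(BJ)/def2-SVP in the gas phase, 9.6 kcal/mol, and that of partner B, 9.3 kcal/mol, are about the same. Set against this stands an electronic interaction energy of -18.6 kcal/mol between the two distorted partners at the transition state at B3LYP-D3(BJ)/def2-SVP in the gas phase. Among the frontier orbitals, the gap from the HOMO of partner A to the LUMO of partner B at B3LYP-D3(BJ)/def2-SVP, 5.0 eV, is smaller than the gap from the HOMO of partner B to the LUMO of partner A at B3LYP-D3(BJ)/def2-SVP, 5.3 eV.

What remains is the electronic state of the saddle point and how far its bonds have come. By bond order is meant the Wiberg bond order in the IAO basis, by charge the IAO charge, at B3LYP-D3(BJ)/def2-SVP. Between the two molecules, partner A has given up 0.07 e of charge at the transition state, and partner B has taken up 0.07 e of charge at the transition state. The two new bonds show a bond order of 0.43 for N8-C3 at the transition state and a bond order of 0.21 for N2-C1. The three bonds of the old framework stand at a bond order of 1.31 for N8-N4, a bond order of 2.42 for C3-C1 and a bond order of 1.28 for N4-N2. N8-C3 has covered 36% of the way to its product bond order, and N2-C1 has covered 22% of the way to its product bond order. On average the two forming bonds stand at 29% of their change in bond order. The balance between the two new bonds is given by a synchronicity of 0.74 at the transition state. The blind forecast that the transition state would be early holds: the saddle point is early.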